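`C[Si](C)(C)Oc1cn[c:6]([N:2]=[N+:9]=[N-:1])[n:5]c1`

So, let us read the board. We have a pyrimidine ring, and C6 carries an azide chain that runs from N2 through N9 to the terminal N1. C6 sits between two ring nitrogens, and one of those is N5, right next to the chain. The trimethylsilyloxy group stands on the ring carbon across from C6. We write the step as drawn: `C[Si](C)(C)Oc1cn[c:6]([N:2]=[N+:9]=[N-:1])[n:5]c1>>C[Si](C)(C)Oc1cn[c:6]2[n:2][n:9][n:1][n:5]2c1`. The new bond is N5-N1, and no bond is drawn as breaking. The product has a five-membered ring fused onto the six-membered one. As drawn, from left to right, this step is an azide-tetrazole ring closure.

What should this closure cost us? The forecaster reasoned that the azide chain must bend at N9 to bring N1 up to N5. It expected that bending to make up much of the barrier. The forecaster thought the trimethylsilyloxy group would push electron density into the ring and make N5 a better nucleophile. It reasoned that this donor would tilt the balance toward the closed form. It judged that the two forms would lie close in energy. It expected the closed form to end slightly the lower one.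

To talk numbers we fix our terms: here the level is ωB97M-V/def2-TZVP//B3LYP-D3(BJ)/def2-SVP in the gas phase, energies are told in electronic energy and a barrier is measured from the reactant at its lowest located minimum, save where something else is named. How high is the climb, then? We get a barrier of 24.3 kcal/mol in electronic energy above the reactant at its lowest located minimum at ωB97M-V/def2-TZVP//B3LYP-D3(BJ)/def2-SVP in the gas phase. The blind forecast of 22.0 kcal/mol for the barrier in electronic energy above the reactant at its lowest located minimum at ωB97M-V/def2-TZVP//B3LYP-D3(BJ)/def2-SVP in the gas phase came out 2.3 kcal/mol too low.

That is one number for one saddle point, and we now go through the kinds of energy in turn. Zero-point energy is the energy of vibration that a molecule keeps even in its lowest vibrational state. With it we arrive at a barrier of 23.7 kcal/mol in electronic energy with zero-point energy above the reactant at its lowest located minimum at ωB97M-V/def2-TZVP//B3LYP-D3(BJ)/def2-SVP in the gas phase. On the geometry's own level, at B3LYP-D3(BJ)/def2-SVP in the gas phase, electronic energy with zero-point energy in place of electronic energy moves the barrier, counted from the reactant at its lowest located minimum, by 0.6 kcal/mol: the two values count as about the same. Enthalpy comes next, and we read a barrier of 23.1 kcal/mol in enthalpy above the reactant at its lowest located minimum at ωB97M-V/def2-TZVP//B3LYP-D3(BJ)/def2-SVP in the gas phase. Back on the geometry's own level, at B3LYP-D3(BJ)/def2-SVP in the gas phase, enthalpy in place of electronic energy lowers the barrier, counted from the reactant at its lowest located minimum, by 1.2 kcal/mol. Free energy gives a barrier of 24.5 kcal/mol in free energy (harmonic, 1 atm) above the reactant at its lowest located minimum at ωB97M-V/def2-TZVP//B3LYP-D3(BJ)/def2-SVP in the gas phase. At B3LYP-D3(BJ)/def2-SVP in the gas phase, free energy (harmonic, 1 atm) in place of electronic energy moves the barrier, counted from the reactant at its lowest located minimum, by 0.2 kcal/mol: the two values count as about the same. The treatment after Grimme gives a barrier of 24.3 kcal/mol in free energy (low modes after Grimme, 1 atm) above the reactant at its lowest located minimum at ωB97M-V/def2-TZVP//B3LYP-D3(BJ)/def2-SVP in the gas phase. Moving to the other standard state, we have a barrier of 24.5 kcal/mol in free energy (harmonic, 1 M) above the reactant at its lowest located minimum at ωB97M-V/def2-TZVP//B3LYP-D3(BJ)/def2-SVP in the gas phase and a barrier of 24.3 kcal/mol in free energy (low modes after Grimme, 1 M) above the reactant at its lowest located minimum at ωB97M-V/def2-TZVP//B3LYP-D3(BJ)/def2-SVP in the gas phase.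

Now we turn to the method, and level after level on the same structures (the saddle point and the minima on both sides, from B3LYP-D3(BJ)/def2-SVP), the barrier in electronic energy above the reactant at its lowest located minimum in the gas phase reads 25.2 kcal/mol at B3LYP-D3(BJ)/def2-SVP, 25.3 kcal/mol at PBE0-D3(BJ)/def2-SVP, 25.4 kcal/mol at ωB97X-D/6-311+G(d,p), 26.4 kcal/mol at ωB97X-D/def2-SVP and 24.3 kcal/mol at ωB97M-V/def2-TZVP. We set these one at a time against the geometry's own level. First, in electronic energy in the gas phase, the change from B3LYP-D3(BJ)/def2-SVP to PBE0-D3(BJ)/def2-SVP//B3LYP-D3(BJ)/def2-SVP moves the barrier, counted from the reactant at its lowest located minimum, by 0.1 kcal/mol: the two values count as about the same. Then, in electronic energy in the gas phase, the change from B3LYP-D3(BJ)/def2-SVP to ωB97X-D/6-311+G(d,p)//B3LYP-D3(BJ)/def2-SVP moves the barrier, counted from the reactant at its lowest located minimum, by 0.2 kcal/mol: the two values count as about the same. Lastly, in electronic energy in the gas phase, the change from B3LYP-D3(BJ)/def2-SVP to ωB97X-D/def2-SVP//B3LYP-D3(BJ)/def2-SVP raises the barrier, counted from the reactant at its lowest located minimum, by 1.2 kcal/mol.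

Where does the step lead? The path ends with a reaction energy that comes to 0.2 kcal/mol in electronic energy between the minima at the two ends of the path at ωB97M-V/def2-TZVP//B3LYP-D3(BJ)/def2-SVP in the gas phase. The geometry's own level gives a reaction energy that comes to 5.6 kcal/mol in electronic energy between the minima at the two ends of the path at B3LYP-D3(BJ)/def2-SVP in the gas phase. We also have a reaction energy that comes to 0.2 kcal/mol in electronic energy between the reactant and the product, each at its lowest located minimum at ωB97M-V/def2-TZVP//B3LYP-D3(BJ)/def2-SVP in the gas phase. As for where the open and closed forms lie, the blind forecast of -3.0 kcal/mol for the reaction energy in electronic energy between the reactant and the product, each at its lowest located minimum at ωB97M-V/def2-TZVP//B3LYP-D3(BJ)/def2-SVP in the gas phase came out 3.2 kcal/mol too low.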